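On seeing the two structures, the forecaster thought of a shift of the cyano group from one end of a three-atom chain to the other. Let me set the structures before you so that you can follow. The reactant is `C[C:9](O)([C:6]#N)[C:7](N)=[O:2]`, and the product is `C/[C:9](O)=[C:7](/N)[O:2][C:6]#N`. C9 carries a methyl group, a hydroxyl group, the cyano carbon C6 and the amide carbon C7. C7 carries an amino group and the oxygen O2. What has to happen? C9-C6 breaks, and C6-O2 forms. C9-C7 rises to a double bond, and C7-O2 drops to a single bond. The reacting atoms C9, C7, O2 and C6 form a ring of four atoms at the transition state.

How did the reasoning go from there? The forecaster reasoned that the cyano carbon could not bridge the two ends comfortably. It would have to pass through an arrangement with weak bonds to both C9 and O2. The forecaster judged such a four-centre migration to be costly, because it thought the breaking carbon-carbon bond strong and the orbital help scant. The hydroxyl group on C9 and the amino group on C7 were expected to ease the cost somewhat. The forecaster thought the product less stable than the reactant amide, so it expected a late transition state. At that point the old carbon-carbon bond should be largely broken, and the new carbon-oxygen bond should be only partly formed and clearly stretched beyond a normal single bond.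

Now to the calculation, geometry first. Where does the breaking bond start? The optimised reactant has a C9-C6 distance of 1.48 Å at the reactant end of the path. At the saddle point you find a C9-C6 distance of 1.96 Å at the transition state. On that length, the forecast of 2.10 Å for C9-C6 was 0.14 Å too long, which counts as a hit. And the new bond? The same structure shows a C6-O2 distance of 1.48 Å, and the path ends with a C6-O2 distance of 1.29 Å at the product end of the path. The blind forecast of 1.95 Å for C6-O2 at the transition state was 0.47 Å too long.

Lengths are one way to look at a saddle point, and bond orders are another. A word on terms before we use them: by bond order is meant the Wiberg bond order in the IAO basis, by charge the IAO charge, at B3LYP-D3(BJ)/def2-SVP. How far have the two bonds come? For the new bond, C6-O2 has covered 66% of the way to its product bond order at the transition state. For the old one, C9-C6 has covered 57% of the way to its product bond order. By this measure the new bond is ahead, so the guess that breaking would be further along than forming does not hold. The computed average says that the two forming and breaking bonds have made 62% of their change in bond order on average, and the calculation also assigns a synchronicity of 0.93 at the transition state. The two bonds that only change their order appear as C9-C7 with a bond order of 1.16 at the transition state and C7-O2 with a bond order of 1.18. As for the course of the path, the path has a single stage. Where on the path does the saddle point sit, then? The blind forecast that the transition state would be late holds: the transition state is late.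

That leaves the energies, and you need the convention before any of them: barriers are counted from the minimum at the reactant end of the path; unless something else is named they are given in electronic energy, in the gas phase, at ωB97M-V/def2-TZVP//B3LYP-D3(BJ)/def2-SVP. What separates the two ends of the path? The computed profile has a reaction energy in electronic energy between the minima at the two ends of the path at ωB97M-V/def2-TZVP//B3LYP-D3(BJ)/def2-SVP in the gas phase that comes to 42.7 kcal/mol. How high is the climb to the four-membered ring? With the geometry method itself you get a barrier in electronic energy above the minimum at the reactant end of the path at B3LYP-D3(BJ)/def2-SVP in the gas phase that comes to 83.2 kcal/mol. A second functional yields a barrier in electronic energy above the minimum at the reactant end of the path at M06-2X/def2-TZVP//B3LYP-D3(BJ)/def2-SVP in the gas phase that comes to 85.0 kcal/mol. The third value is a barrier in electronic energy above the minimum at the reactant end of the path at ωB97M-V/def2-TZVP//B3LYP-D3(BJ)/def2-SVP in the gas phase that comes to 84.9 kcal/mol. Concerning this height, the blind forecast of 48.0 kcal/mol for the barrier in electronic energy above the minimum at the reactant end of the path at ωB97M-V/def2-TZVP//B3LYP-D3(BJ)/def2-SVP in the gas phase was 36.9 kcal/mol too low.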